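`Cl[C:8]#[N+:7][N-:5]c1ccccc1.Brc1ccc([C:9]#[CH:2])cc1`

Which alkyne carbon of `C#Cc1ccc(Br)cc1` ends up bonded to C8 of `ClC#[N+][N-]c1ccccc1`? Let us put the labels on the board and take our time. We write the chlorine compound as `Cl[C:8]#[N+:7][N-:5]c1ccccc1`: a chlorine on C8, a triple bond from C8 to N7, and then N5 with the phenyl ring. As drawn, N7 carries a formal positive charge and N5 a formal negative one. The alkyne is `Brc1ccc([C:9]#[CH:2])cc1`: C9 holds the bromophenyl ring, C2 holds the hydrogen, and a triple bond joins them.

C8 and N5 are the two atoms that need new partners, and C9 and C2 are the two atoms on offer. We see two ways to pair them. We draw the substituted carbon at carbon path as `Cl[C:8]#[N+:7][N-:5]c1ccccc1.Brc1ccc([C:9]#[CH:2])cc1>>Cl[c:8]1[n:7][n:5](-c2ccccc2)[cH:2][c:9]1-c1ccc(Br)cc1`. Here C8-C9 forms and N5-C2 forms, and the bromophenyl ring stands on the atom next to C8 in `Clc1nn(-c2ccccc2)cc1-c1ccc(Br)cc1`. We draw the substituted carbon at nitrogen path as `Cl[C:8]#[N+:7][N-:5]c1ccccc1.Brc1ccc([C:9]#[CH:2])cc1>>Cl[c:8]1[n:7][n:5](-c2ccccc2)[c:9](-c2ccc(Br)cc2)[cH:2]1`. Here C8-C2 forms and N5-C9 forms, and the bromophenyl ring stands on the atom next to N5 in `Cl[c:8]1[cH:2][c:9](-c2ccc(Br)cc2)[n:5](-c2ccccc2)[n:7]1`. Each product has a five-membered ring holding C8, N7, N5, C9 and C2.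

That is the fork, and three questions stand open. How far have the new bonds come at each transition state? How high is each barrier? And what differs between the two saddle points?

We need one convention before we read the structures. Charges are IAO charges and bond orders are Wiberg bond orders in the IAO basis, at B3LYP-D3(BJ)/def2-SVP. Take the saddle point leading to `Cl[c:8]1[n:7][n:5](-c2ccccc2)[cH:2][c:9]1-c1ccc(Br)cc1`, where the reacting atoms form a ring of five atoms. The optimised structure has C8-C9 at 2.38 Å and N5-C2 at 2.42 Å at the transition state of the substituted carbon at carbon path. The saddle point leading to `Cl[c:8]1[cH:2][c:9](-c2ccc(Br)cc2)[n:5](-c2ccccc2)[n:7]1` also has a ring of five reacting atoms, and there the calculation finds C8-C2 at 2.30 Å and N5-C9 at 2.80 Å at the transition state of the substituted carbon at nitrogen path.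

Both paths leave from the same two molecules, and now we can ask how high each saddle point stands. Read every energy as electronic energy at ωB97M-V/def2-TZVP on geometries from B3LYP-D3(BJ)/def2-SVP in the gas phase unless the sentence names something else, and every barrier as measured from the separated molecules. For our two saddle points, from the substituted carbon at carbon path to the substituted carbon at nitrogen path the barrier in electronic energy above the separated molecules at ωB97M-V/def2-TZVP//B3LYP-D3(BJ)/def2-SVP in the gas phase goes down by 3.0 kcal/mol, from 5.4 kcal/mol to 2.4 kcal/mol. The substituted carbon at nitrogen path is favoured over the substituted carbon at carbon path, of the paths computed.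

What differs, then, between the saddle points? We begin on the chlorine-bearing molecule: the two paths are about the same in the charge on C8 and the charge on N5, all at the transition state. The alkyne carbons are where the two paths exchange partners, and the charges there come next. One saddle point has a charge of -0.04 e on C9 at the transition state of the substituted carbon at carbon path and a charge of -0.19 e on C2. The rival saddle point carries a charge of -0.21 e on C2 at the transition state of the substituted carbon at nitrogen path and a charge of -0.03 e on C9.

How do the two new bonds of the path to `Cl[c:8]1[n:7][n:5](-c2ccccc2)[cH:2][c:9]1-c1ccc(Br)cc1` compare? C8-C9 and N5-C2 are about equally far along at the transition state of the substituted carbon at carbon path. Where do the saddle points stand along their paths? The transition state is early in both paths. And the two products? The reaction energy in electronic energy between the separate, relaxed molecules of the two sides at ωB97M-V/def2-TZVP//B3LYP-D3(BJ)/def2-SVP in the gas phase on the substituted carbon at carbon path, -116.1 kcal/mol, and that on the substituted carbon at nitrogen path, -116.1 kcal/mol, are about the same. We end with one other pair of barriers: the barrier in electronic energy above the separated molecules at B3LYP-D3(BJ)/def2-SVP in the gas phase on the substituted carbon at carbon path, 1.8 kcal/mol, is higher than that on the substituted carbon at nitrogen path, -3.4 kcal/mol.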